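Notes to myself on one step, so I can recall how the forecast went. The forecaster's first thought on seeing the two structures was that the double bond bearing the methoxy and nitro groups should be strongly polarized.

The step as drawn, with labels on the reacting atoms: `Clc1ccccc1[N:7]=[N+:8]=[N-:2].CO/[CH:6]=[CH:5]/[N+](=O)[O-]>>CO[C@@H:6]1[N:2]=[N:8][N:7](c2ccccc2Cl)[C@H:5]1[N+](=O)[O-]`.

The step drawn here, read from left to right, is a 1,3-dipolar cycloaddition of an azide to an alkene.

Partner A is `[N-:2]=[N+:8]=[N:7]c1ccccc1Cl`, which bears N2, N7 and N8, and partner B is `CO/[CH:6]=[CH:5]/[N+](=O)[O-]`, which bears C5 and C6.

Reading the drawing first. The aryl ring, with its chlorine on the neighbouring ring carbon, stands on N7. N8 is the middle nitrogen and N2 is the terminal one. The methoxy group stands on C6 and the nitro group on C5. Two bonds form, N7-C5 and N2-C6. Closing both gives a ring of five atoms: N2, N8, N7, C5 and C6.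

Now the forecast, which came from the structures alone. The forecaster mistook N2 for the more nucleophilic end of partner A, which in an azide is the substituted nitrogen, here N7. It reasoned that the polarization of partner B would make the two new bonds form to quite different extents. The forecaster expected N2-C6 to be the shorter bond, with N7-C5 lagging behind it. For the height of the climb, the forecaster argued that partner A would have to bend and partner B would have to pyramidalize. It thought that the polarization of partner B would ease that cost. It judged that the chlorine would change the picture very little. The forecaster reasoned that what it saw as a good electronic match would help the barrier as well. For the look of the transition state, the forecaster pictured partner A as only partly bent, but it reasoned that the uneven bond formation would pull the saddle point toward the middle. The forecaster concluded that the transition state would be central.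

Now the calculation. The path has a single stage.

Geometry comes next, starting with the bond to the nitro carbon. The optimised saddle point has N7-C5 at 2.07 Å at the transition state, and the path closes with N7-C5 at 1.43 Å at the product end of the path. The blind forecast of 2.40 Å for N7-C5 at the transition state turned out 0.33 Å too long.

The bond to the methoxy carbon stands at N2-C6 at 2.00 Å, and the path closes with N2-C6 at 1.49 Å at the product end of the path. The blind forecast of 2.12 Å for N2-C6 at the transition state turned out 0.12 Å too long, which counts as a hit.

Then the electrons. For the bonding, the bond orders are of Wiberg's kind, in the IAO basis and the charges are IAO charges, at B3LYP-D3(BJ)/def2-SVP. The two new bonds appear as N7-C5 with a bond order of 0.36 at the transition state and N2-C6 with a bond order of 0.44. Inside the two partners, the saddle point carries N7-N8 with a bond order of 1.38, C5-C6 with a bond order of 1.33 and N2-N8 with a bond order of 2.03. How far has each new bond come? N7-C5 stands at 36% of its change in bond order, and N2-C6 stands at 46% of its change in bond order. Averaged, the two forming bonds have made 41% of their change in bond order on average, and the calculation adds a synchronicity of 0.87 at the transition state. As for the look of the saddle point, the blind forecast that the transition state would be central holds: the saddle point is central.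

What about the frontier orbitals of the separate partners? Here the gap from the HOMO of partner A to the LUMO of partner B at B3LYP-D3(BJ)/def2-SVP, 4.3 eV, is smaller than the gap from the HOMO of partner B to the LUMO of partner A at B3LYP-D3(BJ)/def2-SVP, 6.1 eV.

On to the energies. Unless something else is named, barriers are counted from the separated molecules and given in electronic energy with zero-point energy, in the gas phase, at ωB97M-V/def2-TZVP//B3LYP-D3(BJ)/def2-SVP. Getting each partner into its saddle-point shape has a price, and the electronic distortion energy of partner A at B3LYP-D3(BJ)/def2-SVP in the gas phase, 25.6 kcal/mol, is larger than that of partner B, 13.6 kcal/mol. Against that price stands an electronic interaction energy of -22.7 kcal/mol between the two distorted partners at the transition state at B3LYP-D3(BJ)/def2-SVP in the gas phase. For the whole step, end to end, the calculation has a -26.2 kcal/mol reaction energy between the separate, relaxed molecules of the two sides, in electronic energy with zero-point energy at ωB97M-V/def2-TZVP//B3LYP-D3(BJ)/def2-SVP in the gas phase. The climb itself comes in two versions, and the geometry calculation alone yields a 16.6 kcal/mol barrier above the separated molecules, in electronic energy at B3LYP-D3(BJ)/def2-SVP in the gas phase. The figure to keep in these notes is a 21.5 kcal/mol barrier above the separated molecules, in electronic energy with zero-point energy at ωB97M-V/def2-TZVP//B3LYP-D3(BJ)/def2-SVP in the gas phase. The blind forecast of 16.0 kcal/mol for the barrier in electronic energy with zero-point energy above the separated molecules at ωB97M-V/def2-TZVP//B3LYP-D3(BJ)/def2-SVP in the gas phase turned out 5.5 kcal/mol too low.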